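`COC[C@H:9](C)[CH2:8][O:3][C:2](C)=[O:6]`

Take the bonds H9-O6, H9-C9 and C8-O3 in `COC[C@H:9](C)[CH2:8][O:3][C:2](C)=[O:6]>>COC[C:9](C)=[CH2:8].C[C:2](=[O:3])[OH:6]`: which have to be made, and which broken?

The step drawn here, read from left to right, is an ester pyrolysis (syn elimination of an acid from a carboxylic or carbonic ester).

H9-O6 forms. H9-C9 breaks, and C8-O3 breaks. Three further bonds change their order: C9-C8 rises to a double bond, O3-C2 rises to a double bond, and C2-O6 drops to a single bond.

What is the molecule that carries these bonds? The reactant `COC[C@H:9](C)[CH2:8][O:3][C:2](C)=[O:6]` is an open-chain acetate ester with a methyl ether at the far end of its chain. The carbonyl carbon C2 bears a methyl group, the carbonyl oxygen O6 and the ester oxygen O3. O3 links C2 to the methylene carbon C8. C8 is bonded to C9, a stereocentre that bears H9, a methyl group and a methoxymethyl group.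

Which atom takes up H9? It is O6, the carbonyl oxygen, and the hydrogen it receives comes from C9. The chain that joins these two atoms runs through C8, O3 and C2. At the saddle point the reacting atoms H9, C9, C8, O3, C2 and O6 form a ring of six atoms. The methoxymethyl group, the methyl group on C9, the methyl group on C2 and the two hydrogens on C8 stand outside the list of changing bonds.

What is new in the products? The alkene `[CH2:8]=[C:9](C)COC` has the new double bond C9-C8: C9 now bears the methyl and methoxymethyl groups and no hydrogen, and C8 is a terminal methylene. Acetic acid, `C[C:2](=[O:3])[OH:6]`, has the new H9-O6 bond, and O3 is now its carbonyl oxygen.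

Counted from the reactant at its lowest located minimum: electronic energies, gas phase, geometries from B3LYP-D3(BJ)/def2-SVP throughout. This step's barrier reads 56.8 kcal/mol at M06-2X/def2-TZVP and 54.1 kcal/mol at ωB97M-V/def2-TZVP, a move by -2.7 kcal/mol. Eight of ten of the 95 steps of its class computed alike show a move between -2.8 kcal/mol and -1.7 kcal/mol, with a median of -2.4 kcal/mol: this step lies inside that span. Add the class's median to a barrier at M06-2X/def2-TZVP: in eight of ten or more of these steps the sum lay within 0.7 kcal/mol of the barrier at ωB97M-V/def2-TZVP; on a next step of the class allow for as much. For this step the sum is 54.4 kcal/mol and the barrier at ωB97M-V/def2-TZVP 54.1 kcal/mol: 0.3 kcal/mol apart, within the allowance; without the median added the miss is 2.7 kcal/mol; this step is one of the 95 steps counted.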